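`COC(=O)[C:5]#[N+:9][N-:3]C.N#C[C:1]#[CH:2]`

I start with the bonds. C5-C1 forms. N3-C2 forms. Those are the two new links between the partners, and I write the whole change down as `COC(=O)[C:5]#[N+:9][N-:3]C.N#C[C:1]#[CH:2]>>COC(=O)[c:5]1[n:9][n:3](C)[cH:2][c:1]1C#N`.

Now the partners. One is `COC(=O)[C:5]#[N+:9][N-:3]C`. In it C5 carries the ester group and is drawn with a triple bond to N9. N9 has the formal positive charge. N3 has the formal negative charge and a methyl group. The three atoms C5, N9 and N3 stand in a row, and the two ends of that row are the atoms that get new bonds.

The other partner is `N#C[C:1]#[CH:2]`. C1 bears the cyano group. C2 bears a hydrogen. The two are joined by a triple bond as drawn.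

What comes out is `COC(=O)[c:5]1[n:9][n:3](C)[cH:2][c:1]1C#N`, a ring of five atoms as drawn. I trace it: C5, N9, N3, C2, C1, and back to C5. The ester group stays on C5, the cyano group on C1, the methyl group on N3. So the carbon with the ester group ends up next to the carbon with the cyano group. The reacting atoms also form a ring of five atoms at the transition state.

I note my questions. Where on the path does the transition state lie? How long are the two new bonds there? How high is the climb? And do the two new bonds change one by one, or as a pair?

I need conventions for what comes next. For the bonding, the bond orders are of Wiberg's kind, in the IAO basis and the charges are IAO charges. For the energies, barriers are counted from the complex of the two partners; unless something else is named they are given in electronic energy, in the gas phase, at B3LYP-D3(BJ)/def2-SVP.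

I walk the path from the reactant end. I stop at the top and look at the two gaps that have to close, the one from C5 to C1 and the one from N3 to C2. In the calculation, 24% into the stretch of the path in which the bonds change, the electronic energy at B3LYP-D3(BJ)/def2-SVP in the gas phase stands at 10.0 kcal/mol above the complex of the two partners; C5-C1 is 2.45 Å long (bond order 0.17), N3-C2 is 2.25 Å long (0.24).

Now the place of the top. The transition state lies at 24% of the stretch of the path in which the bonds change. For the height, the optimised structures give a barrier in electronic energy above the complex of the two partners at B3LYP-D3(BJ)/def2-SVP in the gas phase that comes to 10.0 kcal/mol. Beside it I set the second treatment of the same geometries, which yields a barrier in electronic energy above the complex of the two partners at ωB97M-V/def2-TZVP//B3LYP-D3(BJ)/def2-SVP in the gas phase that comes to 11.4 kcal/mol.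

I move on toward the product end. The same two contacts are what I watch. What is the energy there, and what are the bond orders? Computed, 76% into the stretch of the path in which the bonds change, the electronic energy at B3LYP-D3(BJ)/def2-SVP in the gas phase stands at 44.2 kcal/mol below the complex of the two partners; C5-C1 is 1.79 Å long (bond order 0.90), N3-C2 is 1.65 Å long (0.99).

One question is left, the one on the order of the two new bonds. Along the path N3-C2 and C5-C1 change together.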